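`C/C(C1CCC1)=[C:9]1\[CH2:8][C:3](=O)[O:6]1`

Which bonds between C3, O6, C8 and C9 have to be broken in `C/C(C1CCC1)=[C:9]1\[CH2:8][C:3](=O)[O:6]1>>CC(C1CCC1)=[C:9]=[CH2:8].O=[C:3]=[O:6]`, and what does each of these atoms carry on either side of the arrow?

The step drawn here, read from left to right, is a loss of carbon dioxide from a 4-alkylidene beta-lactone to an allene.

C8-C3 and O6-C9 have to be broken, and no bond forms between atoms that were unbonded in the reactant. The reactant holds a four-membered lactone ring made of C9, C8, C3 and O6. C3 is the carbonyl carbon of this ring: it carries its exocyclic oxygen by a double bond and has single bonds to the ring oxygen O6 and to C8. O6 links C3 to C9. C8 is a methylene group between C3 and C9. C9 carries no hydrogen: it has single bonds to O6 and C8 and an exocyclic double bond to the alkylidene carbon, which bears a methyl group and a cyclobutyl group. The two breaks cut the ring into two molecules. C8-C9 rises to a double bond, and C3-O6 rises to a double bond. In the allene, C9 is the central carbon with a double bond on each side, and C8 is the methylene end. In carbon dioxide, C3 carries two doubly bonded oxygens, and O6 is one of them.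

The two barriers are taken from the reactant at its lowest located minimum; one level serves throughout, B3LYP-D3(BJ)/def2-SVP, for geometries and harmonic frequencies too; free energies are for an ideal gas at 1 atm, 298.15 K; in this class one molecule passes through the saddle point. The Gibbs free energy of activation is the electronic barrier plus the changes in zero-point energy and thermal enthalpy, plus the entropy term, which is minus the temperature times the change in entropy. This step has an electronic barrier of 45.0 kcal/mol; in free energy it stands at 41.8 kcal/mol: a correction of -3.2 kcal/mol. The entropy term alone comes to -0.9 kcal/mol: a single molecule keeps its translation and nearly all its rotation on the way to the saddle point. Counted over 60 of the class's steps, the correction has a median of -3.9 kcal/mol; the middle four fifths reach from -4.5 kcal/mol to -3.1 kcal/mol; the step told here lies inside that range. For a further step of the class: its electronic barrier less 3.9 kcal/mol, margin 0.8 kcal/mol: enough in at least four of five counted steps. The rule's answer for this step is 41.1 kcal/mol, the calculated barrier 41.8 kcal/mol; they part by 0.7 kcal/mol: inside the margin.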